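`[CH:1]#[N+:4][NH-:9].CC(C)[C:8](C)=[CH2:5]`

Two new bonds have to be made here, C1-C8 and N9-C5, in `[CH:1]#[N+:4][NH-:9].CC(C)[C:8](C)=[CH2:5]>>CC(C)[C@:8]1(C)[CH:1]=[N:4][NH:9][CH2:5]1`. As drawn, from left to right, this step is a 1,3-dipolar cycloaddition of a nitrile imine to an alkene. Nothing gets cut away in this step: no atom leaves, and the two molecules simply join.

Start with the nitrile imine, `[CH:1]#[N+:4][NH-:9]`. It is the bare parent, a chain of three heavy atoms with nothing on it but two hydrogens. As drawn, C1 carries one hydrogen and is triply bonded to N4. N4 carries the formal positive charge and is singly bonded to N9. N9 carries the formal negative charge and the other hydrogen.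

The alkene, `[CH2:5]=[C:8](C)C(C)C`, has both of its substituents on one carbon. C5 is a bare methylene end. C8 bears a methyl group and an isopropyl group, and a double bond joins it to C5.

The ends of the chain pair off with the ends of the alkene in one particular way: C1 bonds to C8, the carbon with the two alkyl groups, and N9 bonds to C5, the methylene end. C1-N4 drops to a double bond. C8-C5 drops to a single bond.

The product, `CC(C)[C@:8]1(C)[CH:1]=[N:4][NH:9][CH2:5]1`, has a new five-membered ring made of C1, N4, N9, C5 and C8, and it carries no formal charges. C8 now bears four carbon substituents and is drawn as a stereocentre. C1 and N9 each still bear a hydrogen, and C5 is now a ring methylene.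

Counted from the separated molecules: electronic energies, gas phase, geometries from B3LYP-D3(BJ)/def2-SVP throughout. -1.2 kcal/mol: by so much this step's barrier moves from M06-2X/def2-TZVP, 11.9 kcal/mol, to ωB97M-V/def2-TZVP, 10.7 kcal/mol. For that change the class's median is -1.2 kcal/mol over 173 steps computed alike; eight of ten lie between -1.7 kcal/mol and -0.7 kcal/mol; this step lies inside that span. For a next step of this class computed alike: add the class's median to the barrier at M06-2X/def2-TZVP and allow for 0.5 kcal/mol: so near the sum came to the barrier at ωB97M-V/def2-TZVP in eight of ten or more of these steps. Tried on this step: 10.7 kcal/mol expected, 10.7 kcal/mol found at ωB97M-V/def2-TZVP: off by 0.0 kcal/mol, inside the allowance.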